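`CCC[C:8](=[O:5])[CH2:1][Si:3](C)(C)C`

If one step is computed by two kinds of calculation on the same geometries, how far apart do its two barriers lie, and what do I allow for on a next step of its class?

Start with what sits at the reacting atoms. The carbonyl carbon C8 carries the oxygen O5 and a straight propyl chain, and its third neighbour is the methylene carbon C1. Beside C8 and two hydrogens, C1 carries the silicon Si3, and Si3 bears three methyl groups. The step as drawn is `CCC[C:8](=[O:5])[CH2:1][Si:3](C)(C)C>>CCC[C:8]([O:5][Si:3](C)(C)C)=[CH2:1]`. The step drawn here, read from left to right, is a 1,3-shift of a silyl group from carbon to oxygen.

The molecule on the left is a ketone with a chain of five carbons, and a trimethylsilyl group stands on C1, the carbon next to the carbonyl. The silicon has four single bonds, three to methyl carbons and one to C1. O5 is bonded to C8 alone. Neither side holds a ring, and no atom on either side bears a formal charge. One molecule goes in and one comes out, with the same atoms. The propyl chain and the three methyl groups appear unchanged on both sides.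

Four bonds between the labelled atoms change. Si3-C1 breaks, and Si3-O5 forms. C1-C8 rises to a double bond, and C8-O5 drops to a single bond. The product is the silyl enol ether `[CH2:1]=[C:8](CCC)[O:5][Si:3](C)(C)C`: C1 is now a methylene end with its two hydrogens, O5 links C8 to the silicon, and C8 keeps its propyl chain.

Gas phase, electronic energies, barriers from the reactant at its lowest located minimum; the geometries come from B3LYP-D3(BJ)/def2-SVP. The barrier of this step: 32.6 kcal/mol at M06-2X/def2-TZVP; 31.7 kcal/mol at ωB97M-V/def2-TZVP; the move, -0.9 kcal/mol. The 118 steps of its class computed alike show -0.6 kcal/mol in the median for that change, eight of ten between -0.9 kcal/mol and -0.4 kcal/mol: this step lies at the lower edge of that span. Add the class's median to a barrier at M06-2X/def2-TZVP: in eight of ten or more of these steps the sum lay within 0.3 kcal/mol of the barrier at ωB97M-V/def2-TZVP; on a next step of the class allow for as much. For this step too the sum came within the allowance: 32.0 kcal/mol, 0.3 kcal/mol from its barrier at ωB97M-V/def2-TZVP; taken as it is, the barrier at M06-2X/def2-TZVP misses that at ωB97M-V/def2-TZVP by 0.9 kcal/mol; this step is itself among the 118 steps counted.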